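`[c:3]1([NH:4][C:5]([C@@H:7]2c3ccccc3CC[NH:6]2)=[O:1])cc(cc(C(F)(F)F)c1)C(F)(F)F`

Two benzene rings frame this amide. One carries two trifluoromethyl groups and joins N4 through C3. The other is fused to a saturated ring holding N6, and this tetrahydroisoquinoline unit reaches the carbonyl carbon C5 through C7, which is bonded to the fused benzene ring and to N6. Drawn with its atom labels, the molecule is `[c:3]1([NH:4][C:5]([C@@H:7]2c3ccccc3CC[NH:6]2)=[O:1])cc(cc(C(F)(F)F)c1)C(F)(F)F`. The moving part is C5-N4, the bond between the carbonyl carbon and the amide nitrogen. No bond forms or breaks: this is a rotation about the carbon-nitrogen bond of an N-aryl amide. The side of O1 is held by C3 in the starting form and by H4 in the final form. The energies and structures were obtained with OrbMol v2 (a neural network potential).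

A blind forecast, given the drawing, the type of step and a note on the start, and no number, began from the ordinary amide arrangement, with the aryl group beside O1 and H4 pointing away from it and leaning towards N6 in a weak contact. The forecaster took the main cost of turning about C5-N4 to be the loss of the partial double bond between the nitrogen lone pair and the carbonyl. The ring with its two withdrawing trifluoromethyl groups already drew on that lone pair, which weakened the amide resonance at the start, and it could still accept the lone pair at the saddle. The forecaster therefore placed the barrier clearly below that of a simple alkyl amide, with the lost contact between H4 and N6 adding a little back. In this reasoning the end form put the aryl group beside the branched C7, which forced the ring out of the amide plane, cost some conjugation, gave up the contact with N6 and gained nothing from H4 beside O1, and so it was placed above the start. At the saddle the forecaster had C5-N4 stretching towards a single bond, while residual conjugation with the aryl ring kept the nitrogen fairly flat and the bond short of that limit.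

Values are gas-phase electronic energy, counted from the first minimum. The turn meets a barrier of 13.2 kcal/mol. One initial conformer stands behind the barrier. On the barrier the forecaster named 16.0 kcal/mol, which is 2.8 kcal/mol too high. Counted from the start, the final form is 1.4 kcal/mol higher, which leaves 11.8 kcal/mol for the reverse step. For end minus start the guess stood at 4.5 kcal/mol, 3.1 kcal/mol too high. OrbMol v2 imitates ωB97M-V/def2-TZVPD.

C5-N4 moves from 1.38 Å in the starting form to 1.46 Å at the top of the barrier and to 1.38 Å in the final form. The guess for the axis at the saddle point, 1.43 Å, proved 0.03 Å too short. C5-O1 moves from 1.21 Å in the starting form to 1.20 Å at the top of the barrier and to 1.21 Å in the final form, and in the starting form C5-C7 is 1.53 Å, at the top of the barrier 1.51 Å, in the final form 1.53 Å. The total of the bond angles around N4 reads about 340° at the top of the barrier, against 358° in the starting form and 360° in the final form. Two torsions trace the path: the dihedral angle O1-C5-N4-H4 is about 170° in the starting form, 63° at the top of the barrier and about -5° in the final form, and the dihedral angle O1-C5-N4-C3 is about 5° in the starting form, -65° at the top of the barrier and about 175° in the final form. At the top of the barrier C3 and H4 straddle the carbonyl plane and lean toward O1. The group joined through N4-C3 turns as well, and the group joined through C5-C7 turns as well. At the top of the barrier the torsion angle O1-C5-C7-N6 comes to 137°; it is about 100° in the starting form and about 125° in the final form. Only one of the two paths over the top was calculated.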